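`N#C[C:10]1=[C:2](C#N)[C@H:7]2[CH2:1][CH2:4][C@@H:3]1[CH:5]=[C:8]2c1ccoc1`

The reacting atoms can be placed from the drawing alone. The two cyano groups sit on C10 and C2, the carbons of one ring double bond, and each of these carbons is joined to a bridgehead: C2 to C7, C10 to C3. The furyl group sits on C8, next to C7, whereas C5, next to C3, carries a hydrogen. C1 and C4 are methylene carbons, joined to each other, and they bridge C7 and C3. The step as drawn is `N#C[C:10]1=[C:2](C#N)[C@H:7]2[CH2:1][CH2:4][C@@H:3]1[CH:5]=[C:8]2c1ccoc1>>N#C[c:10]1[c:2](C#N)[cH:7][c:8](-c2ccoc2)[cH:5][cH:3]1.[CH2:1]=[CH2:4]`. The bonds C7-C1 and C3-C4 break, C1 and C4 leave as ethylene, and the six-membered ring that remains becomes a benzene ring.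

The step drawn here, read from left to right, is a retro-Diels-Alder loss of an alkene from a bicyclooctadiene to an arene.

The forecaster reasoned that forming the benzene ring would repay the trade of two sigma bonds for two pi bonds. It thought that conjugation of the cyano groups and the furyl group with the new ring would add further stabilization. The step was therefore expected to be clearly downhill in electronic energy. The forecaster judged the climb to be on the easy side because the ring should already be partly benzene-like at the saddle point and the departing ethylene would be a simple alkene. It reasoned that the unsubstituted bridgeheads C3 and C7 would stabilize the saddle point slightly less than substituted ones, and that the cyano groups and the furyl group would polarize the developing ring and lower the climb.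

For all figures that follow, unless something else is named, an energy here is an electronic energy at ωB97M-V/def2-TZVP on geometries from B3LYP-D3(BJ)/def2-SVP in the gas phase, and a barrier is counted from the reactant at its lowest located minimum. The calculation places the saddle point at a 37.1 kcal/mol barrier in electronic energy above the reactant at its lowest located minimum at ωB97M-V/def2-TZVP//B3LYP-D3(BJ)/def2-SVP in the gas phase. On the height of the climb, the blind forecast of 33.0 kcal/mol for the barrier in electronic energy above the reactant at its lowest located minimum at ωB97M-V/def2-TZVP//B3LYP-D3(BJ)/def2-SVP in the gas phase came out 4.1 kcal/mol too low.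

That figure is one of several for the same saddle point. Next in line stands a 34.1 kcal/mol barrier in electronic energy with zero-point energy above the reactant at its lowest located minimum at ωB97M-V/def2-TZVP//B3LYP-D3(BJ)/def2-SVP in the gas phase, and then a 34.5 kcal/mol barrier in enthalpy above the reactant at its lowest located minimum at ωB97M-V/def2-TZVP//B3LYP-D3(BJ)/def2-SVP in the gas phase. The free energy of activation is the difference in Gibbs free energy between the saddle point and the reactant, the quantity that enters the rate of the step. The harmonic treatment gives a 33.8 kcal/mol barrier in free energy (harmonic, 1 atm) above the reactant at its lowest located minimum at ωB97M-V/def2-TZVP//B3LYP-D3(BJ)/def2-SVP in the gas phase, and the treatment of low modes gives a 33.8 kcal/mol barrier in free energy (low modes after Grimme, 1 atm) above the reactant at its lowest located minimum at ωB97M-V/def2-TZVP//B3LYP-D3(BJ)/def2-SVP in the gas phase. Moving the standard state gives a 33.8 kcal/mol barrier in free energy (harmonic, 1 M) above the reactant at its lowest located minimum at ωB97M-V/def2-TZVP//B3LYP-D3(BJ)/def2-SVP in the gas phase and a 33.8 kcal/mol barrier in free energy (low modes after Grimme, 1 M) above the reactant at its lowest located minimum at ωB97M-V/def2-TZVP//B3LYP-D3(BJ)/def2-SVP in the gas phase.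

The start of the count is a question of its own. The path itself begins at a minimum, and from there the calculation has a 37.1 kcal/mol barrier in electronic energy above the minimum at the reactant end of the path at ωB97M-V/def2-TZVP//B3LYP-D3(BJ)/def2-SVP in the gas phase.

Where does the step lead? The path ends with a 4.1 kcal/mol reaction energy in electronic energy between the minima at the two ends of the path at ωB97M-V/def2-TZVP//B3LYP-D3(BJ)/def2-SVP in the gas phase. The geometry calculation has a 0.6 kcal/mol reaction energy in electronic energy between the minima at the two ends of the path at B3LYP-D3(BJ)/def2-SVP in the gas phase. The separated species show a 7.3 kcal/mol reaction energy in electronic energy between the separate, relaxed molecules of the two sides at ωB97M-V/def2-TZVP//B3LYP-D3(BJ)/def2-SVP in the gas phase. The blind forecast of -27.0 kcal/mol for the reaction energy in electronic energy between the separate, relaxed molecules of the two sides at ωB97M-V/def2-TZVP//B3LYP-D3(BJ)/def2-SVP in the gas phase came out 34.3 kcal/mol too low.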